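Question: how high is the barrier of this step, and how does that number move with its starting point, its level of theory and its medium?

Answer: in `COC(=O)[C@@]1(CO)C[C@H:6]2[CH:9]=[CH:5][C@@H:1]1[N:3]=[N:8]2>>COC(=O)[C@@]1(CO)C[CH:6]=[CH:9][CH:5]=[CH:1]1.[N:8]#[N:3]`, C1 carries N3 and stands next to the quaternary ring carbon that bears the ester group and the hydroxymethyl group, while C6 carries N8 and stands next to the ring methylene carbon. Between C1 and C6 lie C5 and C9, the two carbons of the ring double bond. N3 and N8 form the second bridge between C1 and C6, and a double bond joins them.

Reading across the arrow, C6-N8 breaks and N3-C1 breaks. C5-C9 drops to a single bond, while C6-C9 rises to a double bond, C1-C5 rises to a double bond and N3-N8 rises to a triple bond. N8 and N3 leave as dinitrogen. The carbon ring of the reactant has six members, and the product keeps all six, with both substituents still on the same quaternary carbon.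

As drawn, from left to right, this step is a retro-Diels-Alder loss of dinitrogen from the bicyclic adduct of an azine and an alkene.

How high does the saddle point lie? From which minimum is it counted? How far does the number move when other levels are applied to the same geometries, and when a solvent model surrounds the molecule?

The convention comes before any number. Barriers are counted from the reactant at its lowest located minimum; unless something else is named they are given in electronic energy, in the gas phase, at ωB97M-V/def2-TZVP//B3LYP-D3(BJ)/def2-SVP. For the step itself the calculation finds a barrier of 11.7 kcal/mol above the reactant at its lowest located minimum, in electronic energy at ωB97M-V/def2-TZVP//B3LYP-D3(BJ)/def2-SVP in the gas phase.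

The path has a starting point of its own as well, and there the step shows a barrier of 11.7 kcal/mol above the minimum at the reactant end of the path, in electronic energy at ωB97M-V/def2-TZVP//B3LYP-D3(BJ)/def2-SVP in the gas phase.

Now hold the geometries and change the level. The barrier in electronic energy above the reactant at its lowest located minimum in the gas phase, always with the saddle point and the minima on both sides as optimised at B3LYP-D3(BJ)/def2-SVP, comes to 8.2 kcal/mol at B3LYP-D3(BJ)/def2-SVP, 6.8 kcal/mol at B3LYP-D3(BJ)/def2-TZVP, 10.5 kcal/mol at M06-2X/6-311+G(d,p) and 11.7 kcal/mol at ωB97M-V/def2-TZVP.

Two shifts are taken against the level on which those geometries were optimised. Within the same functional, from B3LYP-D3(BJ)/def2-SVP to B3LYP-D3(BJ)/def2-TZVP//B3LYP-D3(BJ)/def2-SVP the barrier, counted from the reactant at its lowest located minimum, falls by 1.4 kcal/mol; both barriers are in electronic energy in the gas phase. With the other functional named in the comparison, from B3LYP-D3(BJ)/def2-SVP to M06-2X/6-311+G(d,p)//B3LYP-D3(BJ)/def2-SVP the barrier, counted from the reactant at its lowest located minimum, rises by 2.3 kcal/mol; both barriers are in electronic energy in the gas phase.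

Last comes the medium, with two continuum models for each of two solvents. In the first solvent, the barrier, counted from the reactant at its lowest located minimum, rises by 1.3 kcal/mol on the way from the gas phase into a conductor-like polarizable continuum model of acetonitrile, at B3LYP-D3(BJ)/def2-SVP, in electronic energy. With the second model, the barrier, counted from the reactant at its lowest located minimum, rises by 1.7 kcal/mol on the way from the gas phase into the SMD (solvation model based on density) continuum model of acetonitrile, at B3LYP-D3(BJ)/def2-SVP, in electronic energy. In the other solvent, the barrier, counted from the reactant at its lowest located minimum, moves by 0.7 kcal/mol, which counts as about the same, on the way from the gas phase into a conductor-like polarizable continuum model of toluene, at B3LYP-D3(BJ)/def2-SVP, in electronic energy. With the second model there, the barrier, counted from the reactant at its lowest located minimum, moves by 0.9 kcal/mol, which counts as about the same, on the way from the gas phase into the SMD (solvation model based on density) continuum model of toluene, at B3LYP-D3(BJ)/def2-SVP, in electronic energy.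

The path closes with a reaction energy of -36.3 kcal/mol between the minima at the two ends of the path, in electronic energy at B3LYP-D3(BJ)/def2-SVP in the gas phase. The step has a reaction energy of -38.8 kcal/mol between the minima at the two ends of the path, in electronic energy at ωB97M-V/def2-TZVP//B3LYP-D3(BJ)/def2-SVP in the gas phase.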